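Question: for the step `FC(F)(F)c1cccc[n:4]1.FC(F)(F)[C:2](=[O:3])[O:5][OH:6]>>FC(F)(F)c1cccc[n+:4]1[O-:6].FC(F)(F)[C:2]([OH:3])=[O:5]`, which bonds change between which named atoms, how far does its computed barrier shift, and what margin belongs on a further step of its class?

The step drawn here, read from left to right, is an oxidation of a pyridine at nitrogen to its N-oxide by a peracid.

The bonds to make are N4-O6 and H6-O3; the bonds to break are O6-H6 and O6-O5. The pyridine `FC(F)(F)c1cccc[n:4]1` is a six-membered ring of five carbons and N4. N4 carries no hydrogen and stands between two ring carbons, one bearing a trifluoromethyl group and one bearing a hydrogen. In the peracid `FC(F)(F)[C:2](=[O:3])[O:5][OH:6]`, C2 carries a second trifluoromethyl group, a double bond to O3 and a single bond to O5; O5 is bonded to O6, and O6 bears H6. O6 leaves O5 and passes to N4, giving the N-oxide `FC(F)(F)c1cccc[n+:4]1[O-:6]`, with a formal positive charge on N4 and a formal negative charge on O6. H6 leaves O6 and passes to O3. C2-O3 drops to a single bond and O5-C2 rises to a double bond, giving the carboxylic acid `FC(F)(F)[C:2]([OH:3])=[O:5]`, in which O3 bears the former H6 and O5 is the doubly bonded oxygen on C2.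

One level serves throughout, B3LYP-D3(BJ)/def2-SVP, and the energies are electronic; the geometries are those optimised in the gas phase, and a solvent model enters by single-point energies on them; each barrier stands above the separated molecules. The barrier of this step is 8.2 kcal/mol in the gas phase, 4.6 kcal/mol in a conductor-like polarizable continuum model of toluene, a shift of -3.6 kcal/mol with the change of medium. Looking at all 57 counted steps of this class, the median of the shifts is -2.4 kcal/mol, and -2.8 kcal/mol to -1.7 kcal/mol is the span of eight in ten; this step is one of the counted; it lies below that span. Turning to a further step of this class, the estimate of the barrier in the conductor-like model of toluene is the value in the gas phase less 2.4 kcal/mol; the margin on that is 0.7 kcal/mol, the span's greatest distance from the median; the margin takes up the spread of the shift: how near a continuum model comes to a real solvent is another matter. Carried out on this step, the rule gives 8.2 kcal/mol less 2.4 kcal/mol, that is 5.8 kcal/mol; the calculation in the conductor-like model of toluene gives 4.6 kcal/mol; the gap, 1.2 kcal/mol, lies outside the margin; the barrier in the gas phase, left as it is, lies 3.6 kcal/mol from the value computed in the conductor-like model of toluene. On the same geometries the more reliable ωB97M-V/def2-TZVP gives this step a gas-phase barrier of 19.0 kcal/mol.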